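Begin at the reactant end of the path, before any bond has started to change. You have two separate molecules in front of you, and the step as drawn reads `C[CH:2]=[N+:6]=[N-:5].C/[CH:8]=[CH:9]/C=O>>C[C@H:2]1[N:6]=[N:5][C@@H:8](C)[C@@H:9]1C=O`. As drawn, from left to right, this step is a 1,3-dipolar cycloaddition of a diazo compound to an alkene.

What is the molecule on the left? It is the diazo compound `C[CH:2]=[N+:6]=[N-:5]`, and its reacting atoms form the chain C2, N6, N5. C2 carries a methyl group and one hydrogen. A double bond joins C2 to N6, and another joins N6 to N5. N6 bears the formal plus charge and N5 the formal minus charge.

And the molecule on the right? It is the alkene `C/[CH:8]=[CH:9]/C=O`, with its double bond between C8 and C9. Each of these two carbons carries one hydrogen. C8 also carries a methyl group, and C9 carries an aldehyde group. As drawn, the methyl group and the aldehyde group stand trans across the double bond. Is the aldehyde group itself touched? Its carbon-oxygen double bond is drawn the same on both sides of the arrow, and so are the two methyl groups.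

Now, which atoms meet? Read the labels on the right of the arrow. C2, the carbon with the methyl group of the diazo compound, is joined to C9, the carbon with the aldehyde group: C2-C9 forms. N5, the end nitrogen, is joined to C8, the carbon with the methyl group of the alkene: N5-C8 forms. Those are the two bonds that form, and nothing is drawn as breaking. C2-N6 drops to a single bond, and C9-C8 drops to a single bond. N6-N5 is drawn as a double bond on both sides.

What do you have at the far end of the arrow? The product `C[C@@H:8]1[N:5]=[N:6][C@H:2](C)[C@H:9]1C=O` is one molecule with a five-membered ring, made of C2, N6, N5, C8 and C9, and it carries no formal charges. C2 and C8 each bear a methyl group and a hydrogen, C9 bears the aldehyde group and a hydrogen, and all three are drawn as stereocentres.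

At the saddle point the reacting atoms C2, N6, N5, C8 and C9 form a ring of five atoms, and the carbonyl group of the aldehyde is turned s-trans to the reacting C9-C8 double bond.

A bond's progress is the share made of its change in Wiberg bond order from end to end of the path; the energies, electronic, in the gas phase, at B3LYP-D3(BJ)/def2-SVP, count from the complex of the two partners. 15.6 kcal/mol is the barrier, -24.2 kcal/mol the reaction energy. At the saddle point C2-C9 measures 2.27 Å (bond order 0.30) and N5-C8 measures 2.16 Å (bond order 0.36). The 657 steps of its class, computed alike, have a median of 34% for how far the two forming bonds have come at the saddle point, and eight of ten lie between 27% and 39%; here it is 34% on the mean: this step lies inside that span. These steps split at their median reaction energy, -23.3 kcal/mol: the more downhill half has its saddle points at a median of 32%, the other half at 37%: in this class the bonds have come less far at the saddle points of the more downhill steps; this step is of the more downhill half. Three classes computed alike, in the order of their median reaction energies, each with that median and with the median of how far the bonds have come at its saddle points: 166 steps of the kind an intramolecular Diels-Alder reaction: -36.3 kcal/mol, 35%; this step's own class, 657 steps: -23.3 kcal/mol, 34%; 46 steps of the kind a 1,3-shift of a silyl group from nitrogen to oxygen: +9.2 kcal/mol, 51%. Within 7 points of the median of this step's class: there lie eight of ten or more of its steps, and so much a next step of the class has to allow for; less far the more downhill that next step is. For steps of this kind the more reliable ωB97M-V/def2-TZVP puts the reaction energy about 8 kcal/mol lower than B3LYP-D3(BJ)/def2-SVP does, which would make it about -32 kcal/mol for this step. At ωB97M-V/def2-TZVP the median reaction energy for this step's class would be about -31 kcal/mol in place of -23.3 kcal/mol.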